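I start from the drawing: `CC[N+:4](=[CH2:7])[O-:1].c1cc(C[C:8]#[CH:6])co1>>CC[N:4]1[CH2:7][CH:6]=[C:8](Cc2ccoc2)[O:1]1`. The forecaster thought the triple bond was an ordinary unactivated terminal alkyne, with the furan group held off by a saturated spacer.

As drawn, from left to right, this step is a 1,3-dipolar cycloaddition of a nitrone to an alkyne. Partner A is `[CH2:7]=[N+:4]([O-:1])CC`, which bears O1, N4 and C7, and partner B is `[CH:6]#[C:8]Cc1ccoc1`, which bears C6 and C8.

I read the atoms before anything else. O1 sits on N4. N4 carries the ethyl group and is double-bonded to C7, a bare methylene. C6 is the terminal alkyne carbon. C8 is the internal one, and it bears the methylene that leads to the furan ring. Two bonds form: C7-C6 and O1-C8. C7-N4 drops to a single bond, and C6-C8 drops from a triple to a double bond. The product holds a ring of five atoms: O1, N4, C7, C6 and C8.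

Now I follow the forecaster's reasoning. The forecaster reasoned that the alkyne was unactivated, so the barrier should sit somewhat above that of electron-poor alkynes. It reasoned that the barrier should be typical of simple partners. It reasoned that C6 should have the larger coefficient and that C7 should be open, so C7-C6 should be the shorter bond at the saddle point. O1-C8 should stay at a greater distance. The forecaster judged that both forming bonds should still be long against their product values. It expected the alkyne to have only begun to bend, so the saddle point should be early.

Now I open the optimised saddle point. The calculation has C7-C6 measuring 2.15 Å at the transition state. The forecast of 2.20 Å for C7-C6 is 0.05 Å longer than the calculated value and counts as a hit. At the oxygen end I get O1-C8 measuring 2.17 Å. The forecast of 2.40 Å for O1-C8 is 0.23 Å longer than the calculated value. I check the closed ring, with C7-C6 measuring 1.51 Å at the product end of the path and O1-C8 measuring 1.36 Å.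

Along the path the bonds change in one stage. The saddle point itself carries a single imaginary frequency of 430i cm-1. Of the stretching of the two forming bonds in the imaginary mode, C7-C6 makes up 64%.

The bond orders are of Wiberg's kind, in the IAO basis and the charges are IAO charges, at B3LYP-D3(BJ)/def2-SVP. The new bonds appear as C7-C6 with a bond order of 0.37 at the transition state and O1-C8 with a bond order of 0.28. Inside the partners I find C7-N4 with a bond order of 1.39, C6-C8 with a bond order of 2.49 and N4-O1 with a bond order of 1.23. For the oxygen I set -0.52 e on O1 at the reactant end of the path beside -0.46 e on O1 at the transition state. For the methylene carbon I set -0.25 e on C7 at the reactant end of the path beside -0.18 e on C7 at the transition state.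

How far have the two new bonds come? C7-C6 stands at 36% of its change in bond order, and O1-C8 stands at 27% of its change in bond order. On average the two forming bonds stand at 31% of their change in bond order. The blind forecast that the transition state would be early holds: the saddle point is early.

Now I commit to the energy. Unless something else is named, barriers are counted from the complex of the two partners and given in electronic energy with zero-point energy, in the gas phase, at ωB97M-V/def2-TZVP//B3LYP-D3(BJ)/def2-SVP. Reaching the saddle point has a price for each partner. The electronic distortion energy of partner A at B3LYP-D3(BJ)/def2-SVP in the gas phase, 12.4 kcal/mol, is larger than that of partner B, 10.6 kcal/mol. The two partners then meet with an electronic interaction energy of -17.3 kcal/mol between the two distorted partners at the transition state at B3LYP-D3(BJ)/def2-SVP in the gas phase. The step as a whole comes to a -41.8 kcal/mol reaction energy in electronic energy with zero-point energy between the minima at the two ends of the path at ωB97M-V/def2-TZVP//B3LYP-D3(BJ)/def2-SVP in the gas phase.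

Last, the climb. Keeping the structures of the saddle point and of the minima on both sides as B3LYP-D3(BJ)/def2-SVP gave them, the barrier in electronic energy with zero-point energy above the complex of the two partners in the gas phase is 15.9 kcal/mol at B3LYP-D3(BJ)/def2-SVP, 15.4 kcal/mol at B3LYP-D3(BJ)/6-31G(d), 19.6 kcal/mol at M06-2X/def2-TZVP, 14.2 kcal/mol at PBE0-D3(BJ)/def2-SVP and 19.0 kcal/mol at ωB97M-V/def2-TZVP. The blind forecast of 19.0 kcal/mol for the barrier in electronic energy with zero-point energy above the complex of the two partners at ωB97M-V/def2-TZVP//B3LYP-D3(BJ)/def2-SVP in the gas phase is exactly the calculated value and counts as a hit.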